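The forecaster thought at once of the carbon that carries two fluorines and nothing else. The reaction as drawn is `[F:7][C:2][F:4].CC(C)(C)[C:1]#[C:9]c1ccccc1>>CC(C)(C)[C:1]1=[C:9](c2ccccc2)[C@@:2]1([F:7])[F:4]`. As drawn, from left to right, this step is an addition of a singlet carbene to an alkyne (a cyclopropene forms). Partner A is `[F:7][C:2][F:4]`, which bears C2, F4 and F7, and partner B is `CC(C)(C)[C:1]#[C:9]c1ccccc1`, which bears C1 and C9.

C1 carries the tert-butyl group, and C9 carries the phenyl ring. C2 ends up bonded to both C1 and C9, so the new bonds are C2-C1 and C2-C9. C1-C9 is drawn triple on the left and double on the right. The drawn product holds a three-membered ring with a double bond in it.

The forecaster reasoned that lone pairs on the two fluorines would feed the empty orbital on C2, and it judged that this would make the carbene a sluggish electrophile. It also thought an alkyne a poorer partner than an alkene, since the triple bond should be less polarizable. The forecaster concluded that the addition would have to climb a real barrier from the complex of the two partners.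

The next question was which end of the triple bond would be reached sooner. The forecaster pictured the carbene leaning toward one alkyne carbon with the other still distant. The tert-butyl group on C1 should shield that end, and the flat phenyl ring on C9 could rotate aside. Bonding at C9 should also leave developing positive character on C1, where the alkyl group could support it. The forecaster concluded that C2-C9 would be the shorter of the two forming bonds at the transition state, and it expected C2-C1 to stay well back. The forecaster expected both forming bonds to remain long and the triple bond to be only slightly bent. It concluded that the transition state would be early.

Now for the height of the climb. Energies are given in free energy (harmonic, 1 M) at ωB97M-V/def2-TZVP//B3LYP-D3(BJ)/def2-SVP in the gas phase, unless something else is named, and a barrier is counted from the complex of the two partners. Keeping the structures of the saddle point and of the minima on both sides as B3LYP-D3(BJ)/def2-SVP gave them, the barrier in free energy (harmonic, 1 M) above the complex of the two partners in the gas phase is 5.4 kcal/mol at B3LYP-D3(BJ)/def2-SVP, 6.7 kcal/mol at B3LYP/6-31G(d), 4.1 kcal/mol at PBE0-D3(BJ)/def2-SVP, 3.5 kcal/mol at PBE0-D3(BJ)/def2-TZVP and 8.5 kcal/mol at ωB97M-V/def2-TZVP. The blind forecast of 15.0 kcal/mol for the barrier in free energy (harmonic, 1 M) above the complex of the two partners at ωB97M-V/def2-TZVP//B3LYP-D3(BJ)/def2-SVP in the gas phase came out 6.5 kcal/mol too high. Once past the saddle point, the path ends at the ring, with a reaction energy of -43.3 kcal/mol in free energy (harmonic, 1 M) between the minima at the two ends of the path at ωB97M-V/def2-TZVP//B3LYP-D3(BJ)/def2-SVP in the gas phase.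

The geometry of the saddle point comes next, beginning with the bond to the carbon that bears the tert-butyl group. The optimised structure shows C2-C1 measuring 2.09 Å at the transition state. The forecast of 2.60 Å for C2-C1 came out 0.51 Å too long. The bond to the carbon that bears the phenyl ring is the other one to check, and here the structure has C2-C9 measuring 2.52 Å. On that bond, the forecast of 2.25 Å for C2-C9 came out 0.27 Å too short. Side by side, C2-C1 at the transition state, 2.09 Å, is shorter than C2-C9, 2.52 Å. In the finished ring, the calculation has C2-C1 measuring 1.45 Å at the product end of the path and C2-C9 measuring 1.45 Å.

The saddle point can also be split into its two partners. The electronic distortion energy of partner B at B3LYP-D3(BJ)/def2-SVP in the gas phase, 5.1 kcal/mol, is larger than that of partner A, 0.7 kcal/mol. Against these stands an electronic interaction energy of -7.8 kcal/mol between the two distorted partners at the transition state at B3LYP-D3(BJ)/def2-SVP in the gas phase.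

The electrons can be followed as well. Charges are IAO charges and bond orders are Wiberg bond orders in the IAO basis, at B3LYP-D3(BJ)/def2-SVP. Partner A has taken up 0.14 e of charge at the transition state, and partner B has given up 0.14 e of charge at the transition state. The carbene carbon starts out as C2 with a charge of 0.34 e at the reactant end of the path, and the saddle point has C2 with a charge of 0.30 e at the transition state.

Bond orders give the second measure of the new bonds. The saddle point carries a bond order of 0.32 for C2-C1 and a bond order of 0.21 for C2-C9. The bond between the two alkyne carbons stands at a bond order of 2.43 for C1-C9. The two bonds to fluorine show a bond order of 1.06 for F7-C2 and a bond order of 1.06 for C2-F4.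

Along the path the bonds change in one stage, and along the path C2-C9 lags behind C2-C1. The structure has a synchronicity of 0.79 at the transition state. C2-C1 has covered 30% of the way to its product bond order at the transition state, and C2-C9 has covered 20% of the way to its product bond order. On average the two forming bonds stand at 25% of their change in bond order. On the position of the saddle point along the path, the blind forecast that the transition state would be early holds: the transition state is early.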